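What could the forecaster see? The two reacting molecules, the product, the bonds that change, the level of theory and the medium; every number of the calculation stayed hidden. The step as drawn, with labels on the reacting atoms, runs `C/[N+:10]([CH2-:1])=[CH:4]\[C:8](C)=[O:2].CCOC(=O)[C:5]#[CH:7]>>CCOC(=O)[C:5]1=[CH:7][C@H:4]([C:8](C)=[O:2])[N:10](C)[CH2:1]1`. As drawn, from left to right, this step is a 1,3-dipolar cycloaddition of an azomethine ylide to an alkyne. Partner A is `[CH2-:1]/[N+:10](C)=[CH:4]/[C:8](C)=[O:2]`, which bears C1, O2, C4, C8 and N10, and partner B is `[CH:7]#[C:5]C(=O)OCC`, which bears C5 and C7.

What do the drawings alone tell? In partner A, C1 is a methylene end with the formal negative charge, and it is bonded to N10, which has the formal positive charge. N10 also bears a methyl group and is double-bonded to C4. C4 bears an acetyl group, with C8 as its carbonyl carbon and O2 as its oxygen. Partner B has a triple bond between C5 and C7: C5 bears the ester group, and C7 is the terminal carbon with its hydrogen. Two bonds form, C4-C7 and C1-C5. The product holds a five-membered ring with one nitrogen. In that ring C5 and C7 are joined by a double bond, and N10 is joined to C4 by a single bond.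

How should the two ends of partner A differ? The forecaster reasoned that the bare methylene end C1 would be the soft, nucleophilic end. It reasoned that the acetyl group would spread charge from C4 onto O2. The forecaster concluded that C4 would be the less nucleophilic end.

What length should each forming bond have at the transition state? The forecaster expected C1-C5 to be the shorter forming bond and C4-C7 the longer one. It reasoned that the localised charge on C1 would pull C1-C5 in, while C4-C7 should trail behind the delocalised, substituted C4.

How high should the barrier be? The forecaster judged the pairing of C1 with the ester-bearing C5 to be only a moderate match. It reasoned that this match would put the barrier somewhat above that of the best-matched orientation. The forecaster assumed that joining two molecules into one would add an entropic penalty.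

Where on the path should the transition state stand? The forecaster reasoned that the conversion into two new bonds and a ring would be strongly exothermic. The forecaster concluded that the transition state should come early, with both forming bonds still long.

How high is the climb in the calculation? What follows is free energy (low modes after Grimme, 1 M) at PBE0-D3(BJ)/def2-TZVP on geometries from B3LYP-D3(BJ)/def2-SVP in the gas phase, with each barrier counted from the separated molecules, wherever nothing else is named. The computed step has an 8.6 kcal/mol barrier at PBE0-D3(BJ)/def2-TZVP//B3LYP-D3(BJ)/def2-SVP in the gas phase, in free energy (low modes after Grimme, 1 M), above the separated molecules. The blind forecast of 20.0 kcal/mol for the barrier in free energy (low modes after Grimme, 1 M) above the separated molecules at PBE0-D3(BJ)/def2-TZVP//B3LYP-D3(BJ)/def2-SVP in the gas phase proved 11.4 kcal/mol too high.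

And the two ends of the step? Between them the calculation finds a reaction energy of -66.1 kcal/mol at PBE0-D3(BJ)/def2-TZVP//B3LYP-D3(BJ)/def2-SVP in the gas phase, in free energy (low modes after Grimme, 1 M), between the separate, relaxed molecules of the two sides.

What does the approach cost the partners? The electronic distortion energy of partner A at B3LYP-D3(BJ)/def2-SVP in the gas phase, 6.7 kcal/mol, and that of partner B, 6.7 kcal/mol, are about the same. Set against that cost is an electronic interaction energy of -17.6 kcal/mol between the two distorted partners at the transition state at B3LYP-D3(BJ)/def2-SVP in the gas phase.

Which frontier orbitals face each other? The calculation places the HOMO of partner A at -5.2 eV at B3LYP-D3(BJ)/def2-SVP and the HOMO of partner B at -7.8 eV at B3LYP-D3(BJ)/def2-SVP. For the empty orbitals it places the LUMO of partner A at -1.5 eV at B3LYP-D3(BJ)/def2-SVP and the LUMO of partner B at -1.4 eV at B3LYP-D3(BJ)/def2-SVP. The gap from the HOMO of partner B to the LUMO of partner A at B3LYP-D3(BJ)/def2-SVP, 6.3 eV, is larger than the gap from the HOMO of partner A to the LUMO of partner B at B3LYP-D3(BJ)/def2-SVP, 3.9 eV.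

What do the forming bonds measure at the saddle point? In the optimised structure one finds C4-C7 measuring 2.31 Å at the transition state. The forecast of 2.50 Å for C4-C7 proved 0.19 Å too long. The same structure has C1-C5 measuring 2.46 Å. The forecast of 2.25 Å for C1-C5 proved 0.21 Å too short. Next come C4-C7 measuring 1.51 Å at the product end of the path and C1-C5 measuring 1.52 Å.

How much charge has crossed between the partners? The charges are IAO charges and the bond orders are of Wiberg's kind, in the IAO basis, at B3LYP-D3(BJ)/def2-SVP. Partner A has given up 0.21 e of charge at the transition state, and partner B has taken up 0.21 e of charge at the transition state.

What has happened to the bonds within the partners? The optimised saddle point has a bond order of 2.53 for C7-C5 at the transition state, a bond order of 1.13 for C4-C8 and a bond order of 1.45 for C1-N10. The carbonyl of the acetyl group has a bond order of 1.73 for C8-O2.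

How far have the forming bonds come? The same structure carries a bond order of 0.28 for C4-C7 and a bond order of 0.19 for C1-C5. C4-C7 has covered 27% of the way to its product bond order, and C1-C5 has covered 19% of the way to its product bond order. On average the two forming bonds stand at 23% of their change in bond order, and the structure has a synchronicity of 0.83 at the transition state. The blind forecast that the transition state would be early holds: the saddle point is early.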